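`Cc1cc([N+](=O)[O-])c[n:3][c:7]1[N:4]=[N+:8]=[N-:9]>>Cc1cc([N+](=O)[O-])c[n:3]2[c:7]1[n:4][n:8][n:9]2`

`CC(=O)c1cc(C)[c:7]([N:4]=[N+:8]=[N-:9])[n:3]c1>>CC(=O)c1cc(C)[c:7]2[n:3](c1)[n:9][n:8][n:4]2`

Read from left to right, both reactions drawn here are of one class: each is an azide-tetrazole ring closure.

The single change between the two structures is the group on one ring carbon: a nitro group in the nitro member, an acetyl group in the acetyl member. Each reactant is built on a pyridine ring whose nitrogen is N3. The neighbouring ring carbon, C7, bears an azide group through N4, and this chain runs on through N8 to the terminal nitrogen N9. The other ring neighbour of C7 carries a methyl group. The changed group stands on no reacting atom and on no neighbour of one: its ring carbon is para to C7, and one unsubstituted ring carbon lies between it and N3. In both reactions one bond forms, N3-N9, and no bond breaks. The terminal nitrogen of the azide group closes onto the ring nitrogen, and C7-N4 gains double-bond character. Each product is a fused bicycle: a five-membered tetrazole ring of N3, N9, N8, N4 and C7, sharing N3 and C7 with the six-membered ring. The nitro group or the acetyl group stays on its original ring carbon there, as does the methyl group.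

The numbers compared are electronic energies at B3LYP-D3(BJ)/def2-SVP; no structure is optimised anew in the solvent model: the geometries are the gas-phase ones; either member's barrier starts from the reactant at its lowest located minimum; no lower barrier is named where the two lie within 1.0 kcal/mol. In the gas phase one finds a barrier of 20.8 kcal/mol for the nitro member and of 20.0 kcal/mol for the acetyl member: the two lie 0.8 kcal/mol apart, too close to call. The barriers in a conductor-like polarizable continuum model of acetonitrile are 20.3 kcal/mol for the nitro member and 19.0 kcal/mol for the acetyl member; the acetyl member's is the lower by 1.3 kcal/mol. The change from the gas phase to the conductor-like model of acetonitrile moves the nitro member's barrier by -0.5 kcal/mol and the acetyl member's by -1.0 kcal/mol; the gap between the two, counted as the acetyl member's barrier less the nitro member's, changes from -0.8 kcal/mol to -1.3 kcal/mol, by 0.5 kcal/mol. Among 461 counted pairs that 406 reactions of the class form, barriers move by 1.0 kcal/mol in the median, gaps by 0.3 kcal/mol, each taken without its sign; in eight of ten pairs the gap moves by 0.5 kcal/mol at most; the order that is called in the gas phase, in 87 pairs, stands in the conductor-like model of acetonitrile in 63, is turned round in none and is too close to call in 24; the class's count takes in this pair too. When a further pair of the class is taken up, what the gap is in the gas phase serves as the estimate in the conductor-like model of acetonitrile, and eight of ten stay within 0.5 kcal/mol of that; the barriers themselves move at least twice as far: 1.0 kcal/mol in the median against 0.3 kcal/mol; these numbers are on the change of medium alone, not on how true the continuum model is. Here the gap moves by 0.5 kcal/mol, which is within the allowance of 0.5 kcal/mol; the order of the two is too close to call in the gas phase and called in the conductor-like model of acetonitrile, with the acetyl member the lower.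

How often such an estimate holds was counted on some computed cases of the class; for further cases it may hold less often.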